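Student: In `C/[N:6]=[CH:1]/C.C#[C:7][CH2:5][NH2:2]>>[NH:2]=[CH2:5].C#[C:7][CH:1](C)[NH:6]C`, which bonds change, and how much does the barrier of this step differ between two kinds of calculation?

Tutor: Start with the bonds. C7-C1 and H2-N6 have to be made, and C5-C7 and N2-H2 have to be broken, all in this step. By its class are meant the steps of two public data sets, computed anew, that share its pattern of bonds formed, broken and changed in order between the same elements.

Now take the two molecules as drawn. The partner `C/[CH:1]=[N:6]/C` is an imine. Its carbon C1 carries a methyl group and one hydrogen and is joined by a double bond to N6, which carries a methyl group of its own. The other partner, `C#[C:7][CH2:5][NH2:2]`, is a primary amine that also holds a terminal alkyne. Its nitrogen N2 carries two hydrogens, one of them H2, and is bound to the methylene carbon C5. C5 in turn is bound to C7, the inner carbon of the alkyne.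

Follow the atoms one change at a time. C5-C7 breaks, and C7 carries the alkyne over to C1, where C7-C1 forms. The terminal alkyne carbon and its hydrogen travel along, and none of their bonds changes. N2-H2 breaks, and H2 passes to N6, where H2-N6 is the new bond. C1-N6 drops to a single bond, and C5-N2 rises to a double bond. At the saddle point the reacting atoms form a ring of six atoms: C7, C1, N6, H2, N2 and C5.

Two new molecules come out. One is `[CH2:5]=[NH:2]`, an imine whose carbon C5 keeps its two hydrogens and whose nitrogen N2 keeps its remaining hydrogen. The other is `C#[C:7][CH:1](C)[NH:6]C`, a secondary amine in which C1 now bears the alkyne and N6 bears the former H2.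

The geometries come from B3LYP-D3(BJ)/def2-SVP; the barriers, electronic energies in the gas phase, count from the separated molecules. Between B3LYP/def2-SVP and B3LYP-D3(BJ)/def2-SVP this step's barrier moves by -7.5 kcal/mol: from 55.8 kcal/mol to 48.3 kcal/mol. In its class, 88 steps computed alike, the same change comes to -7.2 kcal/mol in the median and to between -8.4 kcal/mol and -5.7 kcal/mol in eight of ten: this step lies inside that span. The barrier at B3LYP/def2-SVP with the class's median added came within 1.5 kcal/mol of the barrier at B3LYP-D3(BJ)/def2-SVP in eight of ten or more of these steps: allow for as much on a next step of the class. On this step itself 55.8 kcal/mol with the median added gives 48.6 kcal/mol, 0.3 kcal/mol from the 48.3 kcal/mol at B3LYP-D3(BJ)/def2-SVP: within that allowance; taken as it is, the barrier at B3LYP/def2-SVP misses that at B3LYP-D3(BJ)/def2-SVP by 7.5 kcal/mol; this step is one of the 88 steps counted.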